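`O=[C:5]1[CH2:8]/[C:3](=C/Cc2ccccc2)[O:7]1`

Start with the drawing. The ring has four atoms: C5, C8, C3 and O7. C5 carries the carbonyl oxygen and is joined to the ring oxygen O7. C8 is a plain methylene between C5 and C3. C3 is bonded to O7 and carries an exocyclic double bond to a carbon that bears a benzyl group. The reaction as drawn is `O=[C:5]1[CH2:8]/[C:3](=C/Cc2ccccc2)[O:7]1>>O=[C:5]=[CH2:8].C(Cc1ccccc1)=[C:3]=[O:7]`. The step drawn here, read from left to right, is a [2+2] cycloreversion of a 4-alkylidene beta-lactone to two ketenes. Two bonds break, C5-O7 and C8-C3. C8-C5 rises to a double bond in ketene itself, and O7-C3 rises to a double bond in the benzyl-bearing ketene.

From these structures the forecaster expected C5-O7 to stretch first, since it thought that acyl bond the more polar and labile one. It thought the ring oxygen was poised to build the new double bond toward C3. It reasoned that C8-C3 would stay largely intact at that stage and would lengthen only afterwards. The forecaster pictured one transition state with two stages of bond rupture. The forecaster judged the step strongly uphill, since it regarded two ketenes as high-energy cumulenes. It concluded that the transition state should lie late and should resemble the separating fragments. The forecaster also reasoned that the remote benzyl group should matter little for the barrier.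

Now the path itself. For the energies, barriers are counted from the minimum at the reactant end of the path; unless something else is named they are given in electronic energy, in the gas phase, at B3LYP-D3(BJ)/def2-SVP. For the bonds, by bond order is meant the Wiberg bond order in the IAO basis. Two ring bonds are the ones to watch. For C8-C3 and C5-O7, the calculation finds that 2% into the stretch of the path in which the bonds change, the electronic energy at B3LYP-D3(BJ)/def2-SVP in the gas phase stands at 18.0 kcal/mol above the minimum at the reactant end of the path; C8-C3 is 1.51 Å long (bond order 0.98), C5-O7 is 1.46 Å long (0.89).

Where does the transition state lie? The transition state lies at 53% of the stretch of the path in which the bonds change. The same bonds, C8-C3 and C5-O7, at that point: 53% into the stretch of the path in which the bonds change, the electronic energy at B3LYP-D3(BJ)/def2-SVP in the gas phase stands at 48.3 kcal/mol above the minimum at the reactant end of the path; C8-C3 is 1.62 Å long (bond order 0.75), C5-O7 is 2.42 Å long (0.16). The blind forecast that the transition state would be late does not hold: judged by how far the bond changes have come at the transition state, 55% on average (under 40% early, over 60% late), the transition state is central; the per cent of the stretch says where it lies on the way, which is another measure.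

How high is the climb? It comes out as a barrier of 49.7 kcal/mol in electronic energy above the minimum at the reactant end of the path at ωB97M-V/def2-TZVP//B3LYP-D3(BJ)/def2-SVP in the gas phase. The path's own figure is a barrier of 48.3 kcal/mol in electronic energy above the minimum at the reactant end of the path at B3LYP-D3(BJ)/def2-SVP in the gas phase. The blind forecast of 47.0 kcal/mol for the barrier in electronic energy above the minimum at the reactant end of the path at B3LYP-D3(BJ)/def2-SVP in the gas phase came out 1.3 kcal/mol too low, which counts as a hit.

Which ring bond moves first? The blind forecast that C5-O7 would change before C8-C3 along the path holds: along the path C8-C3 lags behind C5-O7. In numbers, C5-O7 is half changed at 28% of the stretch of the path in which the bonds change, and C8-C3 is half changed at 70% of that stretch. The profile of the bond changes: the blind forecast that the path would run in two stages does not hold: along the path the bonds change in one stage.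

The point at 53% of the stretch of the path in which the bonds change is not the path's end: its energy stands 21.5 kcal/mol above the minimum at the product end of the path. For the whole step the calculation gives a 26.8 kcal/mol reaction energy in electronic energy between the minima at the two ends of the path at B3LYP-D3(BJ)/def2-SVP in the gas phase.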